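The question is what happens in `CC(=O)[CH:9]=[N+:1]=[N-:8].CS(=O)(=O)[C:7](C)=[CH2:4]>>CC(=O)[C@H:9]1[N:1]=[N:8][CH2:4][C@@:7]1(C)S(C)(=O)=O`, and how high the barrier of this step stands.

Two bonds have to be made, C9-C7 and N8-C4. None has to be broken outright: C9-N1 drops to a single bond and C7-C4 drops to a single bond. The reactant `CC(=O)[CH:9]=[N+:1]=[N-:8]` supplies a chain of three atoms, C9, N1 and N8. C9 is the carbon that bears one hydrogen and the acetyl group, N1 is the central nitrogen with a formal plus charge, and N8 is the terminal nitrogen with a formal minus charge. The reactant `[CH2:4]=[C:7](C)S(C)(=O)=O` supplies the two atoms of its double bond. C7 is the substituted end, bearing a methyl group and the methylsulfonyl group, and C4 is the methylene end.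

Reading the labels, C9 joins C7 and N8 joins C4, so the two ends of the chain bond to the two ends of the double bond in the same step. The carbon with the acetyl group thus comes to stand next to the carbon with the methylsulfonyl group, and the terminal nitrogen next to the methylene carbon. The product `CC(=O)[C@H:9]1[N:1]=[N:8][CH2:4][C@@:7]1(C)S(C)(=O)=O` holds a ring of five atoms, running C9, N1, N8, C4, C7 and back to C9. Its formal charges are gone: N1 and N8 are neutral as drawn, and a double bond joins them, as it does in the reactant. C9 and C7 are both stereocentres in the drawing, and the acetyl, methyl and methylsulfonyl groups stay on the ring as substituents. At the saddle point the reacting atoms form a ring of five atoms, and the acetyl carbonyl group is s-trans to the reacting C9-N1 double bond. The height of that saddle point is the next question.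

No structure was relaxed in a solvent: each number there rests on single points at the gas-phase geometries and is set against the gas phase; energies are electronic, at B3LYP-D3(BJ)/def2-SVP, the barrier counted from the complex of the two partners; 0.5 kcal/mol or less counts as about the same.

The calculation finds a barrier of 23.9 kcal/mol in the gas phase.

With the conductor-like model, acetonitrile lowers the barrier by 1.8 kcal/mol; toluene lowers it by 0.8 kcal/mol.

C9 carries the acetyl group on both sides of the arrow.

With SMD, acetonitrile lowers the barrier by 2.5 kcal/mol; toluene lowers it by 1.3 kcal/mol.

C4 is the methylene end on the reactant side and a ring methylene in the product.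

For acetonitrile SMD leaves the barrier 0.7 kcal/mol below the conductor-like model's, the larger of the two gaps between the models.

By charge is meant the IAO charge.

The labelled atoms are C9, N1 and N8 of the three-atom chain and C7 and C4 of the double bond: C9-C7 and N8-C4 form, and C9-N1 and C7-C4 drop to single bonds.

Signs aside, the labelled atoms bear 0.22 e less charge at the transition state than at the reactant end of the path.

Of every 100 steps computed alike whose labelled atoms bear over 0.10 e less charge, signs aside, at the transition state, acetonitrile in the conductor-like model lowers the barrier in 31, leaves it about the same in 35 and raises it in 34: this step is one of the 31 with the lower barrier; in SMD acetonitrile lowers this step's barrier.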